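`O=[CH2:7].N[N:8]=[C:9]=O`

Notes to self on the four-membered ring of reacting atoms at the saddle point: C7, H7, C9 and N8. The whole step is `O=[CH2:7].N[N:8]=[C:9]=O>>N[N:8]([CH:9]=O)[CH:7]=O`. The two molecules going in are `O=[CH2:7]` and `N[N:8]=[C:9]=O`, and what comes out is `N[N:8]([CH:9]=O)[CH:7]=O`.

Reading the drawn structures: C7 is the carbonyl carbon of the small aldehyde and carries H7. N8 bears the amino group and is double-bonded to C9, which is also double-bonded to oxygen. In the product N8 holds two formyl groups. For that, C7-H7 breaks. H7 goes over to C9, where C9-H7 forms. N8 picks up the carbon that gave away its hydrogen, and N8-C7 forms. N8-C9 drops to a single bond. All of this happens in the same step, around that ring.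

The saddle point and the minima on both sides were optimised at B3LYP-D3(BJ)/def2-SVP; the other levels are single points on those geometries. Questions to keep open while reading on: how high is the barrier at the geometry's own level? What does each of the other levels give? By how much does the number move on going from one level to another?

Convention, so I do not mix things up afterwards: unless something else is named, an energy here is an electronic energy at B3LYP-D3(BJ)/def2-SVP in the gas phase, and a barrier is counted from the separated molecules.

For this hydrogen shift with ring closure at the saddle point, the barrier in electronic energy above the separated molecules in the gas phase, always with the saddle point and the minima on both sides as optimised at B3LYP-D3(BJ)/def2-SVP, comes to 32.3 kcal/mol at B3LYP-D3(BJ)/def2-SVP, 39.1 kcal/mol at M06-2X/def2-TZVP and 37.8 kcal/mol at ωB97M-V/def2-TZVP.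

Now the shifts against the geometry's own level, same order of levels. The calculation says that going from B3LYP-D3(BJ)/def2-SVP to M06-2X/def2-TZVP//B3LYP-D3(BJ)/def2-SVP, in electronic energy in the gas phase, raises the barrier, counted from the separated molecules, by 6.8 kcal/mol. For the remaining level, going from B3LYP-D3(BJ)/def2-SVP to ωB97M-V/def2-TZVP//B3LYP-D3(BJ)/def2-SVP, in electronic energy in the gas phase, raises the barrier, counted from the separated molecules, by 5.5 kcal/mol.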